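The drawn reaction `C1CC([C:2](/[CH:6]=[CH:7]\[CH:3]=[CH:5]/[CH:10]=[CH2:8])=[CH2:4])C1>>C1CC(/[C:2]2=[CH:6]/[CH:7]=[CH:3]\[CH:5]=[CH:10]/[CH2:8][CH2:4]2)C1` demands one new bond, C8-C4, and breaks none. The remaining changes lie along the chain. C2-C4, C7-C6, C5-C3 and C8-C10 each drop to a single bond, while C6-C2, C3-C7 and C10-C5 each rise to a double bond. The chain ends, C4 and C8, are methylene carbons. A cyclobutyl group sits on C2, next to C4, whereas C6, C7, C3, C5 and C10 each bear one hydrogen. The product holds an eight-membered ring.

Several questions follow from this drawing. How far apart are the two ends at the transition state? How far has each bond changed there? Do the two ends differ in charge, and does that charge shift on the way up? How high is the climb, and where does the step end?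

The optimised saddle point has a single imaginary frequency of 285i cm-1 and shows C8-C4 measuring 2.35 Å at the transition state, set against C8-C4 measuring 1.53 Å at the product end of the path. In what comes next, by bond order is meant the Wiberg bond order in the IAO basis, by charge the IAO charge, at B3LYP-D3(BJ)/def2-SVP. The new bond has a C8-C4 bond order of 0.28 at the transition state, and C8-C4 stands at 24% of its change in bond order. The two outer bonds of the chain show a C8-C10 bond order of 1.57 and a C2-C4 bond order of 1.54. The two inner bonds drawn double in the reactant show a C5-C3 bond order of 1.52 and a C7-C6 bond order of 1.53. The three bonds that become double show a C10-C5 bond order of 1.32, a C3-C7 bond order of 1.32 and a C6-C2 bond order of 1.28.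

Where, then, does this structure lie between the open chain and the ring? The saddle point is early. As for the two ends, the calculation places a charge of -0.26 e on C8 at the reactant end of the path and a charge of -0.25 e on C8 at the transition state. The corresponding values at the other end are a charge of -0.27 e on C4 at the reactant end of the path and a charge of -0.25 e on C4 at the transition state.

The energies remain. The step drawn here, read from left to right, is an 8 pi electrocyclic ring closure of an octatetraene. The overall barrier would be counted from the lowest conformer of the tetraene; the reactant end of the computed path is a coiled form of the chain that lies above that conformer, so a height counted from that end is smaller and is not the overall barrier of the reaction. For the numbers that come now, unless something else is named, an energy here is an electronic energy at ωB97M-V/def2-TZVP on geometries from B3LYP-D3(BJ)/def2-SVP in the gas phase and a barrier is counted from the minimum at the reactant end of the path. The climb to the saddle point comes out as a barrier of 5.2 kcal/mol at ωB97M-V/def2-TZVP//B3LYP-D3(BJ)/def2-SVP in the gas phase, in electronic energy, above the minimum at the reactant end of the path. The eight-membered ring marks the end of the step, with a -26.6 kcal/mol reaction energy at ωB97M-V/def2-TZVP//B3LYP-D3(BJ)/def2-SVP in the gas phase, in electronic energy, between the minima at the two ends of the path.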